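`C=[C-][N+:5]1=[N:2][C:4]1=C`

The bond that has to break is N5-C4; no new bond has to be made. In the reactant `C=[C-][N+:5]1=[N:2][C:4]1=C`, N5, N2 and C4 close a ring of three atoms. N5 carries the formal positive charge and is drawn with a double bond to N2, and outside the ring it is joined to a carbon that carries the formal negative charge and a terminal methylene group. C4 is joined to both ring nitrogens and bears a methylene group of its own through a double bond. In the product `C=C=[N:5][N:2]=[C:4]=C` the ring is gone. What remains is an open chain of six heavy atoms in which N5 and N2 sit at the centre, each nitrogen being drawn with a double bond to a carbon that is in turn doubly bonded to a methylene end, and no formal charges are left. N2-C4, drawn single in the ring, rises to a double bond in the chain, as does the bond from N5 to the carbon that carried the negative charge, while N5-N2 drops to a single bond. The reacting atoms at the saddle point are the three atoms of the ring itself.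

The drawn structures leave several things open. How high is the barrier for opening this ring? Where along the path does the transition state lie? How long is N5-C4, and what bond order does it keep, near the two ends of the stretch in which the bonds change? And does the opening pass through any halt on the way?

Two conventions are needed for what comes next. For the bonding, charges are IAO charges and bond orders are Wiberg bond orders in the IAO basis. For the energies, unless something else is named, an energy here is an electronic energy at B3LYP-D3(BJ)/def2-SVP in the gas phase, and a barrier is counted from the minimum at the reactant end of the path.

The place to look near the reactant end is the ring bond between the positively charged nitrogen and the carbon that bears the methylene group. The calculation gives the following there: 3% into the stretch of the path in which the bonds change, the electronic energy at B3LYP-D3(BJ)/def2-SVP in the gas phase stands at 2.9 kcal/mol above the minimum at the reactant end of the path; N5-C4 is 1.48 Å long (bond order 0.82).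

The next thing to look at is the top of the profile. According to the calculation, the transition state lies at 41% of the stretch of the path in which the bonds change, and judged by how far the bond changes have come, the transition state is early. The calculation places the saddle point at a 7.8 kcal/mol barrier in electronic energy above the minimum at the reactant end of the path at B3LYP-D3(BJ)/def2-SVP in the gas phase. A single-point energy on the same geometries yields a 6.8 kcal/mol barrier in electronic energy above the minimum at the reactant end of the path at ωB97M-V/def2-TZVP//B3LYP-D3(BJ)/def2-SVP in the gas phase.

A separate marker is available for the progress of the breaking bond. In the calculation, N5-C4 is half changed at 50% of the stretch of the path in which the bonds change.

On the question of a halt along the way, the path has a single stage.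

What remains is the product end, where the thing to examine is the separation between the two atoms that were ring neighbours, and the energy that goes with it. This is still a point on the path and is distinct from the relaxed product minimum, for which no energy is quoted in this discussion. The calculation shows that 98% into the stretch of the path in which the bonds change, the electronic energy at B3LYP-D3(BJ)/def2-SVP in the gas phase stands at -11.0 kcal/mol above the minimum at the reactant end of the path; N5-C4 is 1.91 Å long (bond order 0.09).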